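The phenyl member: `C[S@:3](=O)[O:9][CH2:1][C:7]#[C:4]c1ccccc1>>C[S@:3](=O)(=[O:9])[C:4](c1ccccc1)=[C:7]=[CH2:1]`
The cyclopropyl member: `C[S@:3](=O)[O:9][CH2:1][C:7]#[C:4]C1CC1>>C[S@:3](=O)(=[O:9])[C:4](C1CC1)=[C:7]=[CH2:1]`
As drawn, from left to right, either reaction is a [2,3] rearrangement of a propargyl sulfinate to an allenyl sulfone.

The two structures differ at one position: the phenyl member has a phenyl ring on C4, and the cyclopropyl member has a cyclopropyl ring there. Each reactant is a propargyl sulfinate with a methyl group on sulfur: S3 carries that methyl group and a doubly bonded oxygen, and its third bond goes to O9. O9 is bonded to the methylene carbon C1, C1 to the alkyne carbon C7, and C7 by a triple bond to C4. In both reactions the new bond C4-S3 forms and C1-O9 breaks. O9 stays on sulfur, and O9-S3 rises to a double bond. C7-C1 also rises to a double bond, and C4-C7, drawn triple in the reactant, is drawn double in the product. The varied group is bonded directly to C4, an atom that gains a bond to sulfur, and it stays there. Each product is an allenyl sulfone: C1, C7 and C4 form a chain joined by two double bonds, with a methylene end at C1. C4 bears the varied group and S3, which now carries the methyl group and two doubly bonded oxygens.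

Gaps of 1.0 kcal/mol or less are left uncalled; both kinds of energy are computed on one set of geometries, optimised at B3LYP-D3(BJ)/def2-SVP, with the harmonic frequencies from there; the barriers are given at B3LYP-D3(BJ)/def2-SVP, in the gas phase, all of them; both members' barriers are counted from the reactant at its lowest located minimum; for the free energies every molecule counts as an ideal gas at 1 atm and 298.15 K. In electronic energy one finds a barrier of 34.0 kcal/mol for the phenyl member and of 34.3 kcal/mol for the cyclopropyl member: the two lie 0.3 kcal/mol apart, too close to call. In free energy the calculation gives 35.6 kcal/mol for the phenyl member and 34.5 kcal/mol for the cyclopropyl member; the gap is 1.1 kcal/mol, and the lower barrier is the cyclopropyl member's. From electronic energy to free energy the phenyl member's barrier moves by +1.6 kcal/mol and the cyclopropyl member's by +0.2 kcal/mol; the cyclopropyl member's barrier less the phenyl member's makes a gap of +0.3 kcal/mol before the change and of -1.1 kcal/mol after, a move of 1.4 kcal/mol. Over 39 counted pairs, made of 33 reactions of this class, by size, the median move is 1.1 kcal/mol for a barrier and 0.5 kcal/mol for a gap, and eight gaps of ten move by 1.6 kcal/mol or less; the order that is called in electronic energy, in 13 pairs, stands in free energy in 10, is turned round in none and is too close to call in 3; this pair is one of those counted. Turning to a further pair of the class, the gap in free energy is usually found within 1.6 kcal/mol of the gap in electronic energy; a single barrier is another matter: its median move, 1.1 kcal/mol, is at least twice the gap's, 0.5 kcal/mol; what is counted is what the change of the kind of energy does to a pair's gap, not the error of the harmonic treatment. Worked on this pair: a move of 1.4 kcal/mol, within the allowance of 1.6 kcal/mol; in electronic energy the two are too close to call; in free energy the cyclopropyl member has the lower barrier.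

How often such an estimate holds was counted on some computed cases of the class; for further cases it may hold less often.

The def2-SVP basis is too small for the bonds of oxidised sulfur. On the same geometries the more reliable ωB97M-V/def2-TZVP gives electronic barriers of 28.6 kcal/mol for the phenyl member and 34.3 kcal/mol for the cyclopropyl member. By those values the phenyl member has the lower barrier. In free energy, by the same corrections as above, they become 30.2 kcal/mol for the phenyl member and 34.5 kcal/mol for the cyclopropyl member, so there the phenyl member has the lower barrier, the reverse of the order found above.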